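`N#Cc1cccc([C:3]2=[C:2](C(F)(F)F)[CH2:7][S:1](=O)(=O)[CH2:5]2)c1`

Which bonds does this step make and break among S1, C2, C3, C5 and C7? Read them off the drawing, and keep the labels in view as you go: `N#Cc1cccc([C:3]2=[C:2](C(F)(F)F)[CH2:7][S:1](=O)(=O)[CH2:5]2)c1>>N#Cc1cccc([C:3]([C:2](C(F)(F)F)=[CH2:7])=[CH2:5])c1.O=[S:1]=O`. As drawn, from left to right, this step is a cheletropic loss of sulfur dioxide from a 3-sulfolene to a diene.

What do you have on the left? One neutral molecule built around a five-membered ring of S1, C5, C3, C2 and C7, with a double bond between C2 and C3. S1 sits between the two methylene carbons, C5 and C7, and carries two doubly bonded oxygens. C2 bears a trifluoromethyl group. C3 bears a phenyl ring, and that ring has a cyano group in the meta position to the point where C3 is attached.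

And on the right? Two separate molecules. One is the open-chain diene, where C3 and C2 are the inner carbons with their substituents, and C5 and C7 are the methylene ends. The other is sulfur dioxide, which consists of S1 and its two oxygens.

Now take the bonds. Which are gone? C7-S1 breaks, and C5-S1 breaks, so two bonds are lost, both of them at S1. Which are new? You will find no connection on the product side between atoms that were unconnected in the ring. What you do find is a new pattern of double bonds in the carbon chain: C7-C2 rises to a double bond, C3-C5 rises to a double bond, and C2-C3 drops to a single bond.

By reaction energy is meant the difference between the separate, relaxed molecules of the two sides; the energies are electronic, in the gas phase; both levels are run on one set of geometries, from B3LYP-D3(BJ)/def2-SVP. For this step the calculation gives a reaction energy of 7.0 kcal/mol at B3LYP-D3(BJ)/def2-SVP and of 15.6 kcal/mol at ωB97M-V/def2-TZVP; the shift is +8.6 kcal/mol. Among the 493 steps counted for this class, the same change of level shifts the reaction energy by +8.8 kcal/mol in the median, by +7.6 kcal/mol to +10.1 kcal/mol in eight of ten; among those counted, this step lies inside that span. With a further step of this class in hand, the estimate of the reaction energy at ωB97M-V/def2-TZVP is the value at B3LYP-D3(BJ)/def2-SVP plus 8.8 kcal/mol, allowing 1.3 kcal/mol, as far as that span reaches from the median; such a margin covers the move from one level to the other and says nothing of the error left at the second. On this step: 7.0 kcal/mol plus 8.8 kcal/mol gives 15.8 kcal/mol; at ωB97M-V/def2-TZVP the calculation gives 15.6 kcal/mol; 0.2 kcal/mol apart, inside the margin.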